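`C[C:1](=O)[O:4]/[C:3](C)=[CH:8]\[C:9](C)=[N:6]\C(F)(F)F`

Take the structures as drawn, and start with the groups at the reacting atoms: an acetyl group on O4, a trifluoromethyl group on N6, a methyl group on C3 and another methyl group on C9: `C[C:1](=O)[O:4]/[C:3](C)=[CH:8]\[C:9](C)=[N:6]\C(F)(F)F>>C[C:1](=O)[N:6](C(F)(F)F)/[C:9](C)=[CH:8]\[C:3](C)=[O:4]`. As drawn, from left to right, this step is a 1,5-shift of an acyl group from oxygen to nitrogen.

What is the reactant, then? You are looking at one open-chain molecule. Its acetyl carbon, C1, carries a methyl group, a doubly bonded oxygen and a single bond to O4, so this end of the molecule is an ester of acetic acid. What is the other half of that ester? It is an enol: O4 sits on C3, and C3 is doubly bonded to C8. C8 carries one hydrogen, and its other neighbour is C9, which is doubly bonded to N6, so the far end of the molecule is an imine. Read along the backbone and you pass five atoms, O4, C3, C8, C9 and N6, with a double bond between C3 and C8 and another between C9 and N6. N6 has two neighbours in the reactant, C9 and the carbon of the trifluoromethyl group, and it has no bond to C1.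

Which bonds have to change? N6-C1 forms and O4-C1 breaks. Along the backbone, C9-C8 rises to a double bond, C3-O4 rises to a double bond, N6-C9 drops to a single bond and C8-C3 drops to a single bond. What stays untouched? The methyl groups on C3 and C9, the hydrogen on C8 and the trifluoromethyl group all keep their places. What is new in the product? N6 now bears the acetyl group beside the trifluoromethyl group, as the nitrogen of an amide, and O4 is the oxygen of a ketone at C3.

B3LYP-D3(BJ)/def2-SVP for energies, geometries and harmonic frequencies alike, an ideal gas at 298.15 K and 1 atm; in this class one molecule passes through the saddle point, and barriers count from the reactant at its lowest located minimum. From electronic to Gibbs free energy a barrier adds three changes: zero-point energy, thermal enthalpy, and entropy times minus the temperature. The barrier goes from 12.5 kcal/mol in electronic energy to 13.4 kcal/mol in free energy: by +0.9 kcal/mol. By itself the entropy term is +1.8 kcal/mol: on one molecule's way to the saddle point, translation and nearly all rotation stay as they were. In the 96 reactions counted for this class the median correction is +2.0 kcal/mol, four in five from +1.2 kcal/mol to +2.5 kcal/mol; here it lies under that range. Adding 2.0 kcal/mol to the electronic barrier of each of these reactions gave the one in free energy to within 0.8 kcal/mol in at least four cases in five: the margin to keep. Here: 14.5 kcal/mol by the sum, 13.4 kcal/mol by the calculation: 1.1 kcal/mol apart, outside the margin.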